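How high is the barrier in `[CH:1]#[N+:5][NH-:8].c1coc([C:7]#[CH:2])n1>>c1coc(-[c:7]2[cH:1][n:5][nH:8][cH:2]2)n1`, and how far have the new bonds come at its transition state?

Looking at those structures, the forecaster reasoned that the oxazole ring should polarize the triple bond. Before we follow that thought, let us name what we are looking at.

As drawn, from left to right, this step is a 1,3-dipolar cycloaddition of a nitrile imine to an alkyne.

Partner A is `[CH:1]#[N+:5][NH-:8]`, which bears C1, N5 and N8, and partner B is `[CH:2]#[C:7]c1ncco1`, which bears C2 and C7.

Now read the drawing slowly. In partner A, C1 carries a hydrogen and is triply bonded to N5, which bears a formal positive charge. N5 is joined to N8, which bears a hydrogen and a formal negative charge. In partner B, C7 is triply bonded to C2, C2 carries a hydrogen, and C7 carries the oxazole ring. Two bonds form, C1-C7 and N8-C2, and they close a five-membered ring of C1, N5, N8, C2 and C7. The oxazole ring stays on C7 in the product.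

Back to the forecaster, then. It expected the terminal carbon C2 to carry the larger coefficient of the empty orbital. It reasoned that C1 should be the more nucleophilic end of the dipole. The natural pairing would then put C1 on C2. The drawn pairing joins C1 to the substituted carbon C7, and the forecaster judged this a mismatch, so it expected a somewhat less favorable path. It judged partner A a highly reactive dipole, so it expected the barrier to stay within reach.

For the geometry, the forecaster expected N8-C2 to be the shorter forming bond and C1-C7 the longer one. It reasoned that the oxazole ring and the hydrogen on C1 would stand in each other's way. The forecaster reasoned that the step should release a great deal of energy. It concluded that the transition state should come early, with both forming bonds still long.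

Let us now see what the calculation has to say, beginning with the energy. For this discussion, here the level is ωB97M-V/def2-TZVP//B3LYP-D3(BJ)/def2-SVP in the gas phase, energies are told in electronic energy and a barrier is measured from the complex of the two partners, save where something else is named. Each partner has to distort on the way to the transition state, and that distortion has a price. The electronic distortion energy of partner B at B3LYP-D3(BJ)/def2-SVP in the gas phase, 5.7 kcal/mol, is smaller than that of partner A, 9.0 kcal/mol. Set against those two prices stands an electronic interaction energy of -12.3 kcal/mol between the two distorted partners at the transition state at B3LYP-D3(BJ)/def2-SVP in the gas phase. The 9.0 kcal/mol of electronic energy to distort partner A, the 5.7 kcal/mol of electronic energy to distort partner B and the electronic interaction energy of -12.3 kcal/mol between them add up to the barrier of 2.4 kcal/mol in electronic energy above the separated molecules at B3LYP-D3(BJ)/def2-SVP in the gas phase.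

That brings us to your question about the height. The climb you asked about comes out as an 11.0 kcal/mol barrier at ωB97M-V/def2-TZVP//B3LYP-D3(BJ)/def2-SVP in the gas phase, in electronic energy, above the complex of the two partners. The blind forecast of 12.0 kcal/mol for the barrier in electronic energy above the complex of the two partners at ωB97M-V/def2-TZVP//B3LYP-D3(BJ)/def2-SVP in the gas phase turned out 1.0 kcal/mol too high, which counts as a hit. The whole step comes to a reaction energy of -110.5 kcal/mol at ωB97M-V/def2-TZVP//B3LYP-D3(BJ)/def2-SVP in the gas phase, in electronic energy, between the minima at the two ends of the path.

Now take the two forming bonds one at a time. The optimised structure has C1-C7 measuring 2.35 Å at the transition state. The forecast of 2.40 Å for C1-C7 turned out 0.05 Å too long, which counts as a hit. The other new bond shows N8-C2 measuring 2.44 Å. The forecast of 2.25 Å for N8-C2 turned out 0.19 Å too short. The guess that N8-C2 would be the shorter forming bond did not hold. For scale, the finished ring has C1-C7 measuring 1.42 Å at the product end of the path and N8-C2 measuring 1.36 Å.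

Lengths are one ruler, and electrons give us another. Charges are IAO charges and bond orders are Wiberg bond orders in the IAO basis, at B3LYP-D3(BJ)/def2-SVP. Partner A has given up 0.09 e of charge at the transition state, and partner B has taken up 0.09 e of charge at the transition state. The bond order of C1-C7 at the transition state, 0.20, and that of N8-C2, 0.20, are about the same. The bonds already present in the two partners stand at a bond order of 1.47 for N5-N8 at the transition state, a bond order of 2.20 for C1-N5 and a bond order of 2.57 for C7-C2. The two new bonds give the structure a synchronicity of 0.99 at the transition state. On average the two forming bonds stand at 15% of their change in bond order at the transition state.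

Last comes the place of the saddle point along the path. Here, the blind forecast that the transition state would be early holds: the transition state is early.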